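Student: Looking only at the drawing, what changes in this step, atom by atom?

Tutor: Take the step as drawn, `CC(=O)[CH:4]=[N+:9]=[N-:2].C[C:8](C)=[CH2:3]>>CC(=O)[C@H:4]1[N:9]=[N:2][CH2:3][C:8]1(C)C`: C4 carries an acetyl group and one hydrogen, C8 carries two methyl groups, and C3 is a methylene end. As drawn, from left to right, this step is a 1,3-dipolar cycloaddition of a diazo compound to an alkene. The left side holds two separate molecules. The diazo compound `CC(=O)[CH:4]=[N+:9]=[N-:2]` has the chain C4, N9, N2, with a formal positive charge on N9 and a formal negative charge on N2. The alkene `[CH2:3]=[C:8](C)C` has its double bond between C8 and C3. The right side holds one molecule, `CC(=O)[C@H:4]1[N:9]=[N:2][CH2:3][C:8]1(C)C`, which has no formal charges and is built on a five-membered ring of C4, N9, N2, C3 and C8, with a double bond between N9 and N2. C4-C8 forms, linking the carbon with the acetyl group to the carbon with the two methyl groups. N2-C3 forms, linking the end nitrogen of the diazo unit to the methylene end. Nothing is gone entirely: C4-N9 drops to a single bond, and C8-C3 drops to a single bond. C4 is drawn as a stereocentre in the product.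

Electronic energies in the gas phase are used throughout; one set of geometries, optimised at B3LYP-D3(BJ)/def2-SVP, serves both levels; each reaction energy is taken between the separate, relaxed molecules of the two sides. The reaction energy of this step is -15.7 kcal/mol at B3LYP/def2-SVP, -23.8 kcal/mol at B3LYP-D3(BJ)/def2-SVP: a shift of -8.1 kcal/mol. For this class (719 counted steps), the median shift is -7.8 kcal/mol, with eight of ten between -9.7 kcal/mol and -6.3 kcal/mol; among those counted, this step lies inside that span. With a further step of this class in hand, the reaction energy at B3LYP-D3(BJ)/def2-SVP is estimated as the one at B3LYP/def2-SVP less 7.8 kcal/mol, allowing 1.9 kcal/mol, as far as that span reaches from the median; the margin is on the shift between the two levels alone, not on how accurate either level is. Worked on this step, -15.7 kcal/mol less 7.8 kcal/mol makes -23.5 kcal/mol, against -23.8 kcal/mol at B3LYP-D3(BJ)/def2-SVP, a gap of 0.3 kcal/mol, inside the margin.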